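We put the reaction on the board as drawn: `C[C:7]#[N:9].C=[N:2][C:6](=C)C>>C=[N:2]/[C:7](C)=[N:9]\[C:6](=C)C`. Which nitrogen, the one of the nitrile or the one between the methylene end and the propenyl group of the other partner, is at its most positive at the transition state of the three places? As drawn, acetonitrile meets an imine whose nitrogen bears an isopropenyl group, and the nitrile unit ends up between that nitrogen and its former carbon neighbour: N2-C7 forms, C6-N9 forms, C6-N2 breaks. In the calculation the reactant end of the path is one complex in which the two partners lie side by side.

In e, and in the order reactant end of the path, transition state, product end, the labelled atoms bear these IAO charges, at B3LYP-D3(BJ)/def2-SVP: C7 0.14, 0.21, 0.27; N9 -0.26, -0.34, -0.30; C6 0.13, 0.19, 0.13; N2 -0.23, -0.05, -0.25. N2 is the imine nitrogen, double-bonded to the methylene end and single-bonded to the central carbon of the isopropenyl group, and at the transition state N2 is more positive than at the reactant end of the path, by 0.18 e, and than at the product end, by 0.20 e.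

Again reactant end, transition state, product end of the path: the Wiberg orders (IAO basis, at B3LYP-D3(BJ)/def2-SVP) of the bonds that change: N2-C7 0.00, 0.95, 1.08; C6-N9 0.00, 0.52, 1.08; C6-N2 1.07, 0.73, 0.00; C7-N9 2.88, 1.90, 1.79. The reacting atoms form a ring of four at the saddle point, N2 and C6 from the imine partner, C7 and N9 from the nitrile, and within that ring at the transition state N2-C7, which forms, has gone through 88% of its change in bond order, the most among the bonds that form or break, and C6-N2, which breaks, through 32%, the least. The synchronicity at the transition state is 0.71: it is counted only over the bonds that form or break (N2-C7, C6-N9 and C6-N2), not over those that only change their order, and 1 would mean that all of them have gone through the same share of their change in bond order. The transition state has a single imaginary frequency of 529i cm-1; of the stretching of the three forming and breaking bonds in that mode C6-N9 makes up the largest share, 76%.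

We stay with N2, the atom at which two of the changing bonds end, one to the nitrile carbon and one to the isopropenyl carbon. The Wiberg orders of an atom's own changing bonds, summed at the reactant end of the path, then at the transition state, then at the product end: N2 (N2-C7 and C6-N2): 1.07, 1.68, 1.08, with its highest value at the transition state. Where a labelled nitrogen or oxygen atom with two or more changing bonds is more positive at the transition state than at either end of the path, the sum of these bonds' orders is highest at the transition state, by 0.10 or more against both ends, in 97 of every 100 such atoms in the steps computed for this set as this one was, neither highest nor lowest by that much in 2, and lowest in 1; N2 belongs to the 97 with the highest sum at the transition state.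

For this insertion of the cyano group into the nitrogen-carbon single bond of the imine partner, the computed climb comes out as a 64.4 kcal/mol barrier in electronic energy above the separated molecules at ωB97M-V/def2-TZVP//B3LYP-D3(BJ)/def2-SVP in the gas phase.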